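Name for me, by their labels, the bonds you have to make and break in `C[O:9][CH2:5][C:1]#[CH:6]>>C[O:9][CH:6]=[C:1]=[CH2:5]`. In this step, as in every member of its class, a carbon-oxygen bond forms, a carbon-oxygen bond breaks, a carbon-carbon single bond becomes a double bond and a carbon-carbon triple bond becomes a double bond; the members are steps that start from one molecule, all from two public data sets and recomputed here. In the steps of one class the same bonds change and the same ones share an atom; the members have at most 8 non-hydrogen atoms. Start with what you are given. The reactant, `[CH:6]#[C:1][CH2:5][O:9]C`, is methyl propargyl ether, a chain of three carbons with an oxygen on one end. Which atom is which? C6 is the terminal alkyne carbon and bears one hydrogen. C1 is its partner in the triple bond and bears no hydrogen. C5 is the methylene carbon, with two hydrogens, joined to C1 and to O9. O9 carries the methyl group as its second substituent. Now to the bonds you were asked for: O9-C6 forms and O9-C5 breaks. What about the carbon chain? C1-C6 drops to a double bond, and C5-C1 rises to a double bond. Where do the reacting atoms stand at the saddle point? They form a ring of four atoms: O9, C5, C1 and C6. And what is new in the product, `[CH2:5]=[C:1]=[CH:6][O:9]C`, which is methoxyallene? C1 now bears two double bonds and no other substituent, C6 bears O9 and one hydrogen, and C5 is a methylene end. Gas phase, electronic energies, barriers from the minimum at the reactant end of the path; the geometries come from B3LYP-D3(BJ)/def2-SVP. From M06-2X/def2-TZVP to ωB97M-V/def2-TZVP this step's barrier goes from 72.1 kcal/mol to 67.4 kcal/mol: by -4.7 kcal/mol. Eight of ten of the 34 steps of its class computed alike show a move between -6.0 kcal/mol and -4.7 kcal/mol, with a median of -5.3 kcal/mol: this step lies at the upper edge of that span. For a next step of this class computed alike, add the class's median to its barrier at M06-2X/def2-TZVP and allow 0.7 kcal/mol either way for the barrier at ωB97M-V/def2-TZVP: of the steps counted, eight of ten or more bear that out. This step's own barriers, 72.1 kcal/mol at M06-2X/def2-TZVP and 67.4 kcal/mol at ωB97M-V/def2-TZVP, differ by 4.7 kcal/mol; adding the median gives 66.8 kcal/mol and leaves 0.6 kcal/mol: within the allowance. This step is one of the 34 steps counted.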